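`CC[C@:7]1(c2ccc(C(C)=O)cc2)[CH2:2][C:8](=O)[O:3]1`

This discussion concerns one molecule and one path, and it opens with what the drawing shows. In the reactant, C7 carries an ethyl group and an aryl ring with an acetyl group in the para position, and its other two bonds run to the ring atoms C2 and O3. C7 is a stereocentre, as drawn. C2 is a bare methylene whose only heavy neighbours are C7 and C8. C8 is the carbonyl carbon, bonded to C2, to O3 and to an oxygen outside the ring. O3 bridges C7 and C8, so it is the ester oxygen. The reactant therefore holds one four-membered ring, and that ring is a cyclic ester.

Written with its labels, the step is `CC[C@:7]1(c2ccc(C(C)=O)cc2)[CH2:2][C:8](=O)[O:3]1>>CC[C:7](c1ccc(C(C)=O)cc1)=[O:3].O=[C:8]=[CH2:2]`.

As drawn, from left to right, this step is a [2+2] cycloreversion of a beta-lactone to a ketene and a carbonyl compound.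

Two bonds break, C2-C7 and O3-C8. C2-C8 rises to a double bond in the ketene, and C7-O3 rises to a double bond in the ketone. The ethyl group and the aryl ring stay on C7, so they leave with the ketone fragment. Which of the two ring bonds gives way sooner, and at what cost?

The forecaster reasoned that the substitution at C7 would decide which bond goes first. Cleavage of C2-C7 should place positive character at C7 and negative character at C2. The aryl ring and the alkyl group were expected to stabilise the first, and the carbonyl at C8 was expected to take up the second. The forecaster judged that this opening would be far easier than an opening at O3-C8. C2-C7 should therefore stretch ahead of O3-C8. The forecaster pictured a late transition state past the midpoint of the bond changes. The forecaster inferred that this uneven breaking would give a path in two stages through the one transition state. Opening the four-membered ring into two stable unsaturated fragments should help the step. The forecaster reasoned that a carbon-carbon bond would still have to break with only modest compensating bonding at the transition state. The barrier should therefore stand under that of an unsubstituted lactone. The acetyl group was expected to offset the stabilisation at C7 slightly, and the forecaster concluded with one estimate of the barrier.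

The path itself can now be read from its reactant end. Unless something else is named, an energy here is an electronic energy at B3LYP-D3(BJ)/def2-SVP in the gas phase, and a barrier is counted from the minimum at the reactant end of the path. For the bonds, the bond orders are of Wiberg's kind, in the IAO basis.

The ring bonds to watch are C2-C7 and O3-C8: at 2% of the stretch of the path in which the bonds change the electronic energy at B3LYP-D3(BJ)/def2-SVP in the gas phase is 15.8 kcal/mol above the minimum at the reactant end of the path, with C2-C7 at 1.66 Å (bond order 0.92), O3-C8 at 1.39 Å (0.98).

How high is the crest of this path? The calculation finds a 48.2 kcal/mol barrier in electronic energy above the minimum at the reactant end of the path at B3LYP-D3(BJ)/def2-SVP in the gas phase. Beside it stands a 55.3 kcal/mol barrier in electronic energy above the minimum at the reactant end of the path at ωB97M-V/def2-TZVP//B3LYP-D3(BJ)/def2-SVP in the gas phase. On the height, the blind forecast of 40.0 kcal/mol for the barrier in electronic energy above the minimum at the reactant end of the path at B3LYP-D3(BJ)/def2-SVP in the gas phase lies 8.2 kcal/mol under the calculated value.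

Where along the path does that crest lie? The transition state comes at 59% of the stretch of the path in which the bonds change. The blind forecast that the transition state would be late does not hold: judged by how far the bond changes have come, the transition state is central.

Do the two ring bonds change together, or one after the other? At the transition state, O3-C8 is less advanced than C2-C7. Taken one bond at a time, C2-C7 is half changed at 45% of the stretch of the path in which the bonds change, and O3-C8 is half changed at 64% of that stretch. For the sequence of the two, the blind forecast that C2-C7 would change before O3-C8 along the path has the numbers leaning in its favour: they put C2-C7 ahead, though not by enough on every measure for a firm call.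

The remaining question concerns the form of the whole profile. The forecast that the path would run in two stages does not hold: the path has a single stage.

The same pair of ring bonds comes into view again: at 100% of the stretch of the path in which the bonds change the electronic energy at B3LYP-D3(BJ)/def2-SVP in the gas phase is 34.1 kcal/mol above the minimum at the reactant end of the path, with C2-C7 at 2.76 Å (bond order 0.02), O3-C8 at 2.20 Å (0.09).

At 100% of that stretch the path is not yet at its end: the energy there lies 12.2 kcal/mol above the minimum at the product end of the path. The step carries a reaction energy in electronic energy between the minima at the two ends of the path at B3LYP-D3(BJ)/def2-SVP in the gas phase that comes to 21.9 kcal/mol.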